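`C[C:2]1=[C:6](c2cccc(F)c2)[N:9](C)[C:3](=[O:7])[C:4]1=O`

The five-membered ring of the starting dione holds N9, C3, C4, C2 and C6. N9 carries a methyl group and is bonded to the carbonyl carbon C3, whose oxygen is O7. C3 is bonded to a second carbonyl carbon, C4, which is joined to C2. C2 carries a methyl group and is double-bonded to C6, and C6 carries the fluorinated phenyl ring and closes the ring back to N9. The reaction as drawn is `C[C:2]1=[C:6](c2cccc(F)c2)[N:9](C)[C:3](=[O:7])[C:4]1=O>>C[C:2](/[C:6](c1cccc(F)c1)=[N:9]/C)=[C:4]=O.[C-:3]#[O+:7]`. The step drawn here, read from left to right, is a loss of carbon monoxide from a pyrrole-2,3-dione to an imidoylketene.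

Two bonds break, N9-C3 and C3-C4, and C3 leaves with O7 as carbon monoxide. N9-C6 rises to a double bond, C4-C2 rises to a double bond, C3-O7 rises to a triple bond, and C2-C6 drops to a single bond.

The forecaster reasoned that C3-C4 should be a weak bond, with two adjacent carbonyl dipoles repelling each other. It thought that the lone pair of N9 could shift toward C6 as N9-C3 stretched. The forecaster assumed one transition state for both ruptures, with a barrier like those of thermal extrusions. The forecaster argued that the two lost sigma bonds would be repaid by the stronger carbon-oxygen bond of the departing fragment and by two new pi bonds. It guessed that the ketene would be modestly stabilised and that the step would be close to thermoneutral and slightly uphill.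

For the energies below, barriers are counted from the reactant at its lowest located minimum; unless something else is named they are given in electronic energy, in the gas phase, at ωB97M-V/def2-TZVP//B3LYP-D3(BJ)/def2-SVP. The calculation places the saddle point at a barrier of 47.6 kcal/mol in electronic energy above the reactant at its lowest located minimum at ωB97M-V/def2-TZVP//B3LYP-D3(BJ)/def2-SVP in the gas phase. The blind forecast of 36.0 kcal/mol for the barrier in electronic energy above the reactant at its lowest located minimum at ωB97M-V/def2-TZVP//B3LYP-D3(BJ)/def2-SVP in the gas phase was 11.6 kcal/mol too low.

The same structures can be examined with other functionals and basis sets. Keeping the structures of the saddle point and of the minima on both sides as B3LYP-D3(BJ)/def2-SVP gave them, the barrier in electronic energy above the reactant at its lowest located minimum in the gas phase is 50.4 kcal/mol at B3LYP-D3(BJ)/def2-SVP, 48.3 kcal/mol at B3LYP/6-31G(d), 47.6 kcal/mol at B3LYP-D3(BJ)/6-31G(d), 47.8 kcal/mol at M06-2X/def2-TZVP and 47.6 kcal/mol at ωB97M-V/def2-TZVP. Against the first value of that series, in electronic energy in the gas phase, the change from B3LYP-D3(BJ)/def2-SVP to B3LYP/6-31G(d)//B3LYP-D3(BJ)/def2-SVP lowers the barrier, counted from the reactant at its lowest located minimum, by 2.1 kcal/mol. Likewise, in electronic energy in the gas phase, the change from B3LYP-D3(BJ)/def2-SVP to B3LYP-D3(BJ)/6-31G(d)//B3LYP-D3(BJ)/def2-SVP lowers the barrier, counted from the reactant at its lowest located minimum, by 2.8 kcal/mol. In the same way, in electronic energy in the gas phase, the change from B3LYP-D3(BJ)/def2-SVP to M06-2X/def2-TZVP//B3LYP-D3(BJ)/def2-SVP lowers the barrier, counted from the reactant at its lowest located minimum, by 2.6 kcal/mol.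

Now the end of the path. The step has a reaction energy in electronic energy between the minima at the two ends of the path at ωB97M-V/def2-TZVP//B3LYP-D3(BJ)/def2-SVP in the gas phase that comes to 32.1 kcal/mol. The same two minima also give a reaction energy in electronic energy between the minima at the two ends of the path at B3LYP-D3(BJ)/def2-SVP in the gas phase that comes to 41.3 kcal/mol. Another count gives a reaction energy in electronic energy between the separate, relaxed molecules of the two sides at ωB97M-V/def2-TZVP//B3LYP-D3(BJ)/def2-SVP in the gas phase that comes to 32.0 kcal/mol. The blind forecast of 4.0 kcal/mol for the reaction energy in electronic energy between the separate, relaxed molecules of the two sides at ωB97M-V/def2-TZVP//B3LYP-D3(BJ)/def2-SVP in the gas phase was 28.0 kcal/mol too low.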